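`CC(C)[C:5](=[CH2:7])[CH-:6][N+:2]#[C:9]C`

An isopropyl group sits on C5 and a methyl group on C9 in the labelled reaction `CC(C)[C:5](=[CH2:7])[CH-:6][N+:2]#[C:9]C>>CC(C)[C:5]1=[CH:6][N:2]=[C:9](C)[CH2:7]1`. As drawn, from left to right, this step is a 1,5-electrocyclisation of a C-vinyl nitrile ylide. The reactant `[CH2:7]=[C:5]([CH-:6][N+:2]#[C:9]C)C(C)C` is an open chain of five heavy atoms, C7, C5, C6, N2 and C9, and the two alkyl groups are its only branches. C7 is a terminal methylene carbon: it bears two hydrogens and is joined to C5 by a double bond. C5 has three heavy neighbours, namely C7, C6 and the central carbon of the isopropyl group, and it bears no hydrogen. C6 bears one hydrogen and the formal negative charge, and it is bonded to C5 and to N2 by single bonds. N2 bears the formal positive charge and has two neighbours, C6 and C9, with a triple bond to C9. C9 has N2 and the methyl carbon as its two neighbours. The two ends of the chain are therefore C7 and C9, and these are the atoms that must meet. One bond forms: C9-C7, between the methylene end and the carbon that carries the methyl group. C5-C7 drops to a single bond. C6-C5 rises to a double bond. C9-N2 drops to a double bond. No bond breaks, no atom leaves and no hydrogen changes its atom, so reactant and product are isomers. New in the product `C[C:9]1=[N:2][CH:6]=[C:5](C(C)C)[CH2:7]1` is a five-membered ring of four carbons and one nitrogen, in which C7 is a methylene group between C5 and C9, and the formal charges are gone.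

Both barriers count from the reactant at its lowest located minimum, at B3LYP-D3(BJ)/def2-SVP, with geometries and harmonic frequencies of that level, as an ideal gas at 298.15 K and 1 atm; in this class one molecule passes through the saddle point. A Gibbs free energy of activation adds to the electronic barrier the changes in zero-point energy, thermal enthalpy and, times minus the temperature, entropy. The barrier goes from 13.9 kcal/mol in electronic energy to 13.6 kcal/mol in free energy: by -0.3 kcal/mol. Over 66 counted reactions of the class: a median of +0.7 kcal/mol, -0.2 kcal/mol to +1.0 kcal/mol for four in five; here it lies under that range. Among these reactions a correction of +0.7 kcal/mol brought the electronic barrier to the one in free energy, within a margin of 0.9 kcal/mol, in at least four cases in five. 13.9 kcal/mol plus 0.7 kcal/mol makes 14.6 kcal/mol; computed: 13.6 kcal/mol; the gap, 1.0 kcal/mol, lies outside the margin.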